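The forecaster's first thought was that this should be a cycloaddition closing a ring of six atoms in a single event. I start from the same drawings. Partner A is `[CH2:6]=[CH:7][C:5](=[CH2:2])C#N`, which bears C2, C5, C6 and C7, and partner B is `CO/[CH:9]=[CH:4]/C#N`, which bears C4 and C9. I read the groups off the structures. A cyano group stands on C5. A methoxy group stands on C9, and a second cyano group on C4. The new bonds are C6-C4 and C2-C9. In the drawings C6-C7, C5-C2 and C4-C9 each drop to a single bond, and C7-C5 rises to a double bond. The arrangement at the saddle point is exo.

Now the reasoning of the forecaster, before I look at any number. The forecaster reasoned that the cyano group on C5 would drain density from C2, so that C2 would be the electrophilic end and C6 the nucleophilic end. It reasoned that the methoxy group would push density onto C4 and would leave C9 poor in electrons. The forecaster concluded that the two new bonds would each join like with like. Charge transfer should then favour neither bond strongly, and both bonds were expected to have much the same length. The forecaster thought that C6-C4 would be the marginally shorter of the two, since it judged C6 the more open end and pictured C4 with the smaller set of substituents. On the energy side, the forecaster argued that neither partner would be strongly activated, and it expected the mismatch in polarity to push the barrier up. The forecaster pictured a central saddle point, with partial bonds that would be developed yet would still differ from the product.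

I take the geometry as my opening question. How long is each new bond at the saddle point? The optimised structure has C6-C4 at 2.28 Å at the transition state. On this distance, the forecast of 2.20 Å for C6-C4 is 0.08 Å shorter than the calculated value and counts as a hit. I move to the other contact. There I find C2-C9 at 2.20 Å. The forecast of 2.25 Å for C2-C9 is 0.05 Å longer than the calculated value and counts as a hit. The guess that C6-C4 would be the marginally shorter of the two does not hold, however: C2-C9 is the shorter.

Next question: how far have the bonds come? I need a convention for that: charges are IAO charges and bond orders are Wiberg bond orders in the IAO basis, at B3LYP-D3(BJ)/def2-SVP. The two contacts carry a bond order of 0.35 for C6-C4 at the transition state and a bond order of 0.37 for C2-C9. As a share of the whole change, on average the two forming bonds stand at 37% of their change in bond order. That brings me to the position of the saddle point on the path: the blind forecast that the transition state would be central does not hold: this is an early transition state.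

What remains is the height of the climb. I fix the terms before I quote anything: the level is ωB97M-V/def2-TZVP//B3LYP-D3(BJ)/def2-SVP in the gas phase and the energies are given in electronic energy, unless something else is named; a barrier is counted from the separated molecules. I commit to one number and move on. The calculation gives a barrier in electronic energy above the separated molecules at ωB97M-V/def2-TZVP//B3LYP-D3(BJ)/def2-SVP in the gas phase that comes to 21.3 kcal/mol. Set against that value, the blind forecast of 25.0 kcal/mol for the barrier in electronic energy above the separated molecules at ωB97M-V/def2-TZVP//B3LYP-D3(BJ)/def2-SVP in the gas phase lies 3.7 kcal/mol over the calculated value.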